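I start with the drawing: `CC(C)/[N:4]=[C:8](\C)[N-:7][N+:2]#[C:9]C(F)(F)F>>CC(C)[n:4]1[c:8](C)[n:7][n:2][c:9]1C(F)(F)F`. C9 carries the trifluoromethyl group. N4 carries the isopropyl group, and C8, between N4 and N7, carries a methyl group. N2 bears the formal positive charge and is triple-bonded to C9, while N7 bears the formal negative charge.

The step drawn here, read from left to right, is a ring closure of an N-imidoyl nitrile imine to a 4H-1,2,4-triazole.

Now I count. The atoms N4, C8, N7, N2 and C9 already form a chain, so one new bond closes the ring: C9-N4 forms. The product holds a five-membered ring. I have four questions. How far apart are C9 and N4 at the saddle point? How much of the new bond exists there? What are its neighbours doing? How high is the climb, and where does the step end?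

I take the distance. The ring-closing contact shows C9-N4 at 2.53 Å at the transition state, against C9-N4 at 1.38 Å at the product end of the path.

Next, the bonds. Charges are IAO charges and bond orders are Wiberg bond orders in the IAO basis, at B3LYP-D3(BJ)/def2-SVP. I find a bond order of 0.16 for C9-N4 at the transition state, and C9-N4 has covered 9% of the way to its product bond order. Around it stand a bond order of 1.83 for C8-N4, a bond order of 1.01 for N7-C8 and a bond order of 2.09 for C9-N2.

Does charge shift at the two ends of the new bond? I note N4 with a charge of -0.32 e at the reactant end of the path and N4 with a charge of -0.29 e at the transition state. On the other end I note C9 with a charge of -0.08 e at the reactant end of the path and C9 with a charge of -0.04 e at the transition state.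

Where does this structure lie on the path? The transition state is early.

Now the energy. Energies are given in electronic energy at ωB97M-V/def2-TZVP//B3LYP-D3(BJ)/def2-SVP in the gas phase and a barrier is counted from the reactant at its lowest located minimum, unless something else is named. How high is the climb? The calculation gives a barrier of 3.1 kcal/mol above the reactant at its lowest located minimum, in electronic energy at ωB97M-V/def2-TZVP//B3LYP-D3(BJ)/def2-SVP in the gas phase.

Does a continuum of acetonitrile matter? Going from the gas phase to the SMD (solvation model based on density) continuum model of acetonitrile at B3LYP-D3(BJ)/def2-SVP, in electronic energy, moves the barrier, counted from the reactant at its lowest located minimum, by 0.1 kcal/mol: the two values count as about the same.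

Where does the step end? The closed ring lies at a reaction energy that comes to -70.2 kcal/mol between the reactant and the product, each at its lowest located minimum, in electronic energy at ωB97M-V/def2-TZVP//B3LYP-D3(BJ)/def2-SVP in the gas phase.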